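`CO[C@@H:3]1[C:2](=O)[CH:4]=[C:5]1c1cccnc1>>CO/[CH:3]=[C:5](/c1cccnc1)[CH:4]=[C:2]=O`

`CO[C@@H:3]1[C:2](=O)[CH:4]=[C:5]1O[Si](C)(C)C>>CO/[CH:3]=[C:5](/O[Si](C)(C)C)[CH:4]=[C:2]=O`

As drawn, from left to right, either reaction is an electrocyclic ring opening of a cyclobutenone to a vinylketene.

What stays the same in the 3-pyridyl member and the trimethylsiloxy member is the core of the reactant and every bond change. Each reactant is a cyclobutenone, a four-membered carbocycle with one ketone group and one ring double bond. Around the ring, C2 is the carbonyl carbon, C3 bears a hydrogen and the methoxy group, C4 bears a hydrogen, and C5 is joined to C4 by the double bond. In both members C2-C3 breaks, and between atoms not yet bonded no bond forms. C2-C4 rises to a double bond, C5-C3 rises to a double bond, and C4-C5 drops to a single bond. The one group that is changed stands on C5: the 3-pyridyl member carries there a 3-pyridyl group, bonded through a ring carbon, and the trimethylsiloxy member a trimethylsiloxy group, bonded through its oxygen, which also bears the silicon atom with its three methyl groups. C5 is no end of the breaking bond; it is bonded to C3, which is one end, and both of its ring bonds change order. Each product is a vinylketene: C2 is the ketene carbon, double-bonded to its oxygen and to C4, and C3 and C5 are the alkene carbons, with the methoxy group on C3 and the changed group on C5.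

Both media are asked on one set of geometries, optimised in the gas phase; both members' barriers are counted from the reactant at its lowest located minimum; no lower barrier is named where the two lie within 1.0 kcal/mol; electronic energy and the level B3LYP-D3(BJ)/def2-SVP hold for every barrier here.

In the gas phase the calculation gives 33.1 kcal/mol for the 3-pyridyl member and 35.2 kcal/mol for the trimethylsiloxy member; the 3-pyridyl member's is the lower by 2.1 kcal/mol.

In a conductor-like polarizable continuum model of toluene one finds a barrier of 33.7 kcal/mol for the 3-pyridyl member and of 35.3 kcal/mol for the trimethylsiloxy member; the gap is 1.6 kcal/mol, and the lower barrier is the 3-pyridyl member's.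

Going from the gas phase to the conductor-like model of toluene, the barrier of the 3-pyridyl member moves by +0.6 kcal/mol, that of the trimethylsiloxy member by +0.1 kcal/mol; taken as the trimethylsiloxy member's barrier less the 3-pyridyl member's, the gap is +2.1 kcal/mol in the gas phase and +1.6 kcal/mol in the conductor-like model of toluene, a move of 0.5 kcal/mol.

For the 350 pairs counted in this class, which 307 reactions make up, a single barrier moves by a median of 0.8 kcal/mol, the gap of a pair by a median of 0.2 kcal/mol, signs left aside; eight of ten gaps keep within 0.4 kcal/mol; where the gap is called in the gas phase, in 237 pairs, the order holds in the conductor-like model of toluene in 224, turns in none and is too close to call in 13; this pair is among those counted.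

Where a further pair of the class comes in, the estimate of the gap in the conductor-like model of toluene is the gap in the gas phase, to within 0.4 kcal/mol in eight cases of ten; a single barrier is another matter: its median move, 0.8 kcal/mol, is at least twice the gap's, 0.2 kcal/mol; how true the continuum model is lies outside these numbers.

For this pair the gap's move is 0.5 kcal/mol: beyond the 0.4 kcal/mol of eight in ten; and the order stands: the lower barrier is the 3-pyridyl member's in the gas phase and in the conductor-like model of toluene.

How often such an estimate holds was counted on some computed cases of the class; for further cases it may hold less often.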